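Which groups sit on the reacting atoms of `CCC(=O)c1ccc([C:1]#[N+:6][S-:4])cc1.Cl[C:7]#[CH:5]>>CCC(=O)c1ccc(-[c:1]2[n:6][s:4][cH:5][c:7]2Cl)cc1`? The step drawn here, read from left to right, is a 1,3-dipolar cycloaddition of a nitrile sulfide to an alkyne.

The nitrile sulfide carries a benzene ring on C1. That ring bears a propanoyl group para to C1, a ketone carbonyl with an ethyl chain on its far side. C1 is joined to N6 by a triple bond, and N6 to S4 by a single bond. N6 has a formal positive charge and S4 a formal negative charge, and S4 carries no substituent.

What sits on the alkyne? Its two ends differ: C7 bears a chlorine atom and C5 a hydrogen atom.

Which atoms of the two molecules become bonded? C1-C7 forms, linking the carbon with the benzene ring to the carbon with the chlorine. S4-C5 forms, linking the sulfur to the carbon with the hydrogen.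

What becomes of the two triple bonds? C1-N6, drawn triple in the nitrile sulfide, is a ring bond in the product. C7-C5, drawn triple in the alkyne, is a ring bond there as well.

What ring does the drawing show on the right? It is a five-membered ring of three carbons, one nitrogen and one sulfur, with the nitrogen and sulfur bonded to each other. The product carries no formal charges.

Each barrier stands above the separated molecules; every barrier here is an electronic energy at B3LYP-D3(BJ)/def2-SVP; no structure was relaxed in a solvent model: each such model acts on the gas-phase geometries as they are. In the gas phase this step's barrier is 8.6 kcal/mol; in a conductor-like polarizable continuum model of acetonitrile it is 10.8 kcal/mol, a shift of +2.2 kcal/mol with the change of medium. With 413 steps of this class counted, this change of medium moves the barrier by +2.5 kcal/mol in the median; +1.9 kcal/mol to +3.8 kcal/mol covers eight of ten steps; this step belongs to those counted and lies within that span. Where a further step of this class comes in, add 2.5 kcal/mol to the value in the gas phase, and the result estimates that step's barrier in the conductor-like model of acetonitrile, the margin being 1.3 kcal/mol, the farthest that the span runs from its median; what the margin covers is the shift's spread among the counted steps, not a model's error; at 1.3 kcal/mol the margin is over half of the median's 2.5 kcal/mol: the rule says which way the barrier shifts rather than how far. Worked through for this step, 8.6 kcal/mol plus 2.5 kcal/mol equals 11.1 kcal/mol; the calculation in the conductor-like model of acetonitrile gives 10.8 kcal/mol, and that leaves 0.3 kcal/mol, inside the margin; with nothing added the gap would be 2.2 kcal/mol.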